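`CC(C)(C)/[CH:5]=[CH:7]/[CH2:4][Si:6](F)(F)F>>CC(C)(C)[C@H:5]([CH:7]=[CH2:4])[Si:6](F)(F)F`

`F[Si:6](F)(F)[CH2:4]/[CH:7]=[CH:5]/c1cccnc1>>F[Si:6](F)(F)[C@@H:5](c1cccnc1)[CH:7]=[CH2:4]`

As drawn, from left to right, either reaction is a 1,3-silyl shift of an allylsilane.

Both reactions share the same three-carbon allyl chain, C4, C7 and C5, with a trifluorosilyl group, silicon Si6 bearing three fluorines, on the methylene end C4. In each starting allylsilane, C4-C7 is drawn as a single bond and C7-C5 as a double bond. In both reactions the Si6-C5 bond forms and the Si6-C4 bond breaks. C7-C5 drops to a single bond and C4-C7 rises to a double bond. The one group that differs sits directly on C5, the alkene carbon that takes up silicon, an atom that gains a bond. In the tert-butyl member, C5 carries a tert-butyl group: a quaternary carbon with three methyl groups. In the 3-pyridyl member, C5 carries a 3-pyridyl group. That ring has six atoms, one of them nitrogen, and it joins the chain through a carbon one atom away from the nitrogen. Each product has Si6 on C5, which also holds its hydrogen, the varied group and C7, and C7 and C4 make up a terminal vinyl group. C5 is a stereocentre in each product, and each is drawn as one enantiomer.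

The zero of both barriers is the reactant at its lowest located minimum; one set of geometries, from the gas phase, serves both media; the numbers compared are electronic energies at B3LYP-D3(BJ)/def2-SVP; gaps of 1.0 kcal/mol or less are left uncalled.

In the gas phase the calculation gives 45.8 kcal/mol for the tert-butyl member and 47.6 kcal/mol for the 3-pyridyl member; the gap is 1.8 kcal/mol, and the lower barrier is the tert-butyl member's.

The tert-butyl member comes to a barrier of 44.9 kcal/mol in a conductor-like polarizable continuum model of toluene, the 3-pyridyl member to one of 46.6 kcal/mol; between the two lies a gap of 1.7 kcal/mol, the tert-butyl member being the lower.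

Between the gas phase and the conductor-like model of toluene the two barriers move by -0.9 kcal/mol (the tert-butyl member) and -1.0 kcal/mol (the 3-pyridyl member); taken as the 3-pyridyl member's barrier less the tert-butyl member's, the gap is +1.8 kcal/mol in the gas phase and +1.7 kcal/mol in the conductor-like model of toluene, a move of 0.1 kcal/mol.

Among 245 counted pairs that 186 reactions of the class form, by size, the median move is 0.6 kcal/mol for a barrier and 0.2 kcal/mol for a gap, and eight gaps of ten move by 0.5 kcal/mol or less; the order that is called in the gas phase, in 158 pairs, stands in the conductor-like model of toluene in 154, is turned round in none and is too close to call in 4; this pair is among those counted.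

As for a further pair of this class, the gap in the conductor-like model of toluene is estimated as the gap in the gas phase, plus or minus 0.5 kcal/mol in eight cases of ten; a single barrier is another matter: its median move, 0.6 kcal/mol, is at least twice the gap's, 0.2 kcal/mol; the 0.5 kcal/mol comes from the spread of the gaps' moves and says nothing of the error of the continuum model.

For this pair the gap's move is 0.1 kcal/mol: within the 0.5 kcal/mol that covers eight cases of ten; the tert-butyl member has the lower barrier in the gas phase and in the conductor-like model of toluene alike: the order holds.

How often such an estimate holds was counted on some computed cases of the class; for further cases it may hold less often.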